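`C[C:7]#[N+:8][O-:6].COC[C:2](C)=[S:9]`

Five atoms make up the ring in which the bonds change, C7, N8, O6, C2 and S9, in `C[C:7]#[N+:8][O-:6].COC[C:2](C)=[S:9]>>COC[C@:2]1(C)[O:6][N:8]=[C:7](C)[S:9]1`. One partner is acetonitrile oxide. Its C7 carries a methyl group and is triply bonded to N8, which bears a formal positive charge, and N8 is singly bonded to O6, which bears a formal negative charge. The other partner is a thioketone. Its C2 is double-bonded to S9 and carries a methyl group and a methoxymethyl group, with the ether oxygen one carbon away from C2. Two bonds form across the pair: C7-S9 closes between the carbon end of the oxide and the sulfur, and O6-C2 closes between the oxygen end and the thione carbon. C7-N8 drops to a double bond, and S9-C2 drops to a single bond. The new ring has five atoms and holds no formal charge on N8 or O6. C2 is now a stereocentre bearing both O6 and S9, and C7 now bears S9.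

34 reactions that we have computed ourselves make up a card (a summary in numbers, counted over reactions of one class) of this reaction's class: each is, as drawn, a 1,3-dipolar cycloaddition of a nitrile oxide to a thiocarbonyl group; all of them pair a nitrile oxide with thioformaldehyde, a thioaldehyde whose thioformyl group stands on a saturated carbon or an aromatic ring, or a thioketone; each holds 5 to 10 non-hydrogen atoms in all. The level is ωB97M-V/def2-TZVP//B3LYP-D3(BJ)/def2-SVP in the gas phase, the energies are electronic, and a barrier counts from the separated molecules. The card's median barrier is 2.5 kcal/mol, and eight of ten of its barriers lie between 0.9 kcal/mol and 5.2 kcal/mol. As an estimate for a member left out, the median of the others has a mean absolute error of 1.2 kcal/mol; for 79% of the members it lies within two kcal/mol. Left out in its turn, this reaction is given 2.5 kcal/mol. This reaction's own calculation finds a barrier of 3.3 kcal/mol. Held against the range that eight in ten of the card's barriers fill, this barrier lies inside it. The estimate stands 0.8 kcal/mol too low, which is smaller than the 1.2 kcal/mol that the card errs by on the mean. At the saddle point, the card has C7-S9 between 2.45 Å and 2.55 Å in eight of ten reactions and estimates 2.49 Å; calculated: 2.49 Å; the card has O6-C2 between 2.28 Å and 2.46 Å in eight of ten reactions and estimates 2.36 Å; calculated: 2.28 Å.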